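Three groups stand at the reacting carbons of `FC(F)(F)[C:3]#[N+:8][S-:1].COC(=O)[C:6]#[C:7]C(F)(F)F>>COC(=O)[c:6]1[c:3](C(F)(F)F)[n:8][s:1][c:7]1C(F)(F)F`: a trifluoromethyl group on C3, a methyl ester group on C6 and a second trifluoromethyl group on C7. The step drawn here, read from left to right, is a 1,3-dipolar cycloaddition of a nitrile sulfide to an alkyne. The nitrile sulfide is an open chain of three reacting atoms, C3, N8 and S1. C3 carries its trifluoromethyl group and is joined to N8 by a triple bond. N8 bears the formal positive charge and is joined to S1, which bears the formal negative charge and has no other neighbour. In the alkyne, C6 and C7 are joined by a triple bond, and each of these two carbons has one substituent. The two ends of the alkyne are different, and the two ends of the dipole are different as well, so two pairings of ends can be drawn. The pairing in this step joins the carbon end of the dipole to the carbon bearing the ester group, and the sulfur end to the carbon bearing the trifluoromethyl group. Two bonds form: C3-C6 and S1-C7. Neither C3-N8 nor C6-C7 stays a triple bond as drawn, the nitrogen-sulfur bond stays in place, and no bond breaks. The new ring in the product has five members: one sulfur, one nitrogen and three carbons. It is drawn with no formal charge, and C3 and C7 each now have two ring neighbours beside their trifluoromethyl groups, while C6 has two beside its ester group. Counted from the complex of the two partners: electronic energies, gas phase, geometries from B3LYP-D3(BJ)/def2-SVP throughout. At B3LYP-D3(BJ)/def2-SVP the saddle point lies 0.3 kcal/mol below the separated molecules and above the complex to which they first bind, 7.8 kcal/mol below them: the barriers here count from that complex. One caution: in a basis of this size each partner borrows the other's basis functions once the two are close, which lowers the complex and the transition state by a few kcal/mol against the separated molecules (basis-set superposition). From B3LYP-D3(BJ)/def2-SVP to B3LYP-D3(BJ)/def2-TZVP this step's barrier goes from 7.5 kcal/mol to 7.1 kcal/mol: by -0.4 kcal/mol. Over 363 steps of the class, computed alike, that change has a median of +0.5 kcal/mol; its middle eight tenths run from -0.4 kcal/mol to +1.0 kcal/mol: this step lies at the lower edge of that span. A small median move, +0.5 kcal/mol: what counts on a next step of this class computed alike is the allowance, 0.9 kcal/mol around the barrier at B3LYP-D3(BJ)/def2-SVP with the median added: it held in eight of ten or more of these steps. For this step the sum is 8.0 kcal/mol and the barrier at B3LYP-D3(BJ)/def2-TZVP 7.1 kcal/mol: 0.9 kcal/mol apart, within the allowance; without the median added the miss is 0.4 kcal/mol; this step is itself among the 363 steps counted.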